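The drawn structures define the case: `c12c(n(cn2)[C@@H]2[CH2:2][C@@H](C2(C)C)CCCO)nc([nH]c1=O)N.c12C([N:8]([O:6])C(=O)c2cccc1)=O>>C(CCO)[C@@H]1C(C)([C@H](n2c3c(nc2)c([nH]c(N)n3)=O)[CH:2]1)C.[N:8]1([OH:6])C(c2ccccc2C1=O)=O`. On the left stand the substrate and the phthalimide oxyl. The substrate carries a four-membered carbon ring with a gem-dimethyl carbon, a carbon bearing a hydroxypropyl chain and a carbon bearing a purine nitrogen. The fourth ring atom is C2, a methylene group that carries H2. In the phthalimide oxyl, O6 is bound to N8 of the imide ring and bears the unpaired electron. Across the arrow, C2-H2 breaks and H2-O6 forms: in the products C2 is a ring radical centre and the former H2 is bonded to O6.

The drawing shows a hydrogen atom transfer to the phthalimide N-oxyl radical.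

The forecaster saw the structures, the changing bonds, the method and the questions, but no number. The forecaster reasoned that O6 would act as an electrophilic oxygen radical. The forecaster judged the C2-H2 bond to be strong, with extra s character from the small ring. No conjugation should stabilise the new radical at C2. The forecaster thought the purine nitrogen would act mainly as an inductive withdrawer. That should slightly disfavour the partial positive charge expected at C2 under attack by an electrophilic oxyl. The forecaster assumed that the new oxygen-hydrogen bond would be rather weak, well below the bond broken. The step should therefore be endergonic, and the barrier should exceed that reaction energy with an intrinsic contribution on top. The forecaster expected lost zero-point energy of the stretching mode to lower the barrier somewhat. An uphill step should have a late transition state, with H2 closer to O6 than to C2. The forecaster concluded with one value for the barrier and one for each of the two transition-state lengths.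

A neural network potential named OrbMol v2 gave both energies and geometries. The potential aims to copy ωB97M-V/def2-TZVPD. Every electronic energy holds a correction from a small network taught on similar steps at the potential's target DFT level. Throughout, counting starts at the partners' complex, in gas-phase free energy (low modes after Grimme, at 298 K and 1 atm).

Between the two sides of the step lies a 19.1 kcal/mol reaction energy between the path's two minima, where the products remain together as one complex. The transition state carries a 24.4 kcal/mol barrier. The blind forecast of 21.0 kcal/mol for the barrier proved 3.4 kcal/mol too low. The start is one located arrangement of the partners, in one conformer, which need not be the lowest.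

At the oxygen of the phthalimide oxyl, the calculation returns an N8-O6 separation of 1.25 Å at the path's reactant end, an N8-O6 distance of 1.34 Å in the transition state and an N8-O6 distance of 1.36 Å at the path's product end. For the bond that breaks, the optimised structures have C2-H2 measuring 1.09 Å in the path's first minimum and a C2-H2 distance of 1.34 Å at the saddle point. The guess of 1.36 Å for C2-H2 ended up 0.02 Å too long. For the bond that forms, the computed geometries show H2-O6 measuring 0.98 Å at the product end and an H2-O6 distance of 1.18 Å at the saddle point. The guess of 1.19 Å for H2-O6 proved 0.01 Å too long. The thermal terms were taken from the potential without the correction.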